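The bonds to be made and broken stand in the labelled reaction `COC(OC)/[CH:8]=[CH:7]/[CH2:5][N:1]=[N+:2]=[N-:4]>>COC(OC)[C@H:8]([CH:7]=[CH2:5])[N:4]=[N+:2]=[N-:1]`: N4-C8 forms and N1-C5 breaks. The step drawn here, read from left to right, is a [3,3]-sigmatropic shift of an allylic azide (Winstein rearrangement). The reactant is an allylic azide on a chain of four carbons. C5 is a methylene carbon bonded to C7 and to N1, the nitrogen through which the azide group is attached. C7 and C8 share the double bond, drawn trans, and each bears one hydrogen. Beyond C8 stands the acetal carbon, which bears one hydrogen and two methoxy groups; this carbon and its oxygens stay untouched on both sides of the reaction. The azide group is drawn as N1, N2 and N4 in a row, joined by two double bonds, with a formal positive charge on N2 and a formal negative charge on the terminal N4. The atoms N4, N2, N1, C5, C7 and C8 make an unbranched chain of six. The new bond N4-C8 joins the two ends of that chain, and N1-C5, the bond that breaks, is its middle link. C5-C7 rises to a double bond and C7-C8 drops to a single bond. The product therefore has a terminal vinyl group, with C5 as its methylene end. C8 now bears the azide group through N4, and its four different substituents make it a stereocentre, drawn with one defined configuration. The azide group keeps its two drawn double bonds and the positive charge on N2, and the formal negative charge now stands on N1. Electronic energies in the gas phase, barriers from the reactant at its lowest located minimum; both levels on geometries from B3LYP-D3(BJ)/def2-SVP. +2.5 kcal/mol: by so much this step's barrier moves from B3LYP-D3(BJ)/def2-SVP, 24.4 kcal/mol, to ωB97M-V/def2-TZVP, 26.9 kcal/mol. Over 46 steps of the class, computed alike, that change has a median of +2.6 kcal/mol; its middle eight tenths run from +2.3 kcal/mol to +3.3 kcal/mol: this step lies inside that span. In eight of ten or more of these steps the class's median, added to the barrier at B3LYP-D3(BJ)/def2-SVP, gave the barrier at ωB97M-V/def2-TZVP to within 0.7 kcal/mol: on a next step of the class computed alike allow for that much. For this step too the sum came within the allowance: 27.0 kcal/mol, 0.1 kcal/mol from its barrier at ωB97M-V/def2-TZVP; with nothing added the two barriers lie 2.5 kcal/mol apart; this step is itself among the 46 steps counted.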